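Picture what the forecaster had on the desk: two drawn molecules, the ring they end up in, the bonds that change, and the method to be used. What was missing? Every number, every distance, every energy.

Look at the reaction yourself: `[CH2:2]=[CH:7][CH:3]=[CH2:9].CC(=O)[C:8](C)=[CH2:4]>>CC(=O)[C@:8]1(C)[CH2:9][CH:3]=[CH:7][CH2:2][CH2:4]1`. To fix the names, partner A is `[CH2:2]=[CH:7][CH:3]=[CH2:9]`, which bears C2, C3, C7 and C9, and partner B is `[CH2:4]=[C:8](C)C(C)=O`, which bears C4 and C8. Two new bonds appear, C2-C4 and C9-C8, and the product holds a ring of six carbon atoms. In the drawn structures C7-C3 rises to a double bond, while C2-C7, C3-C9 and C4-C8 drop to single bonds. C4 is a plain methylene end. C8 carries a methyl group and an acetyl group. The route in question passes through an endo saddle point.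

How did the forecaster get from there to lengths? The forecaster reasoned that the acetyl group pulls electron density out of the alkene and leaves the methylene end as the place to be attacked. It reasoned that the end carrying two groups would be slower to bond. The bond to the methylene end was therefore expected to be the shorter of the two at the saddle point. The forecaster thought that the reaction would release energy, and it concluded that the saddle point should come early.

And the barrier? The forecaster judged that a plain diene with such a partner should face a middling climb. It thought that the methyl group would add something to that climb, and that the endo arrangement would take part of it back.

Now to the optimised geometry. You start with the bond to the methylene end, where the saddle point has C2-C4 measuring 2.05 Å at the transition state. On this distance, the forecast of 2.18 Å for C2-C4 is 0.13 Å longer than the calculated value and counts as a hit. What about the other new bond? The same structure shows C9-C8 measuring 2.58 Å. The forecast of 2.42 Å for C9-C8 is 0.16 Å shorter than the calculated value.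

A length alone does not tell you how far a bond has come, so you need a second yardstick. A word on definitions: by bond order is meant the Wiberg bond order in the IAO basis, by charge the IAO charge, at B3LYP-D3(BJ)/def2-SVP. By that yardstick C2-C4 has made 47% of its change in bond order at the transition state, while C9-C8 has made 22% of its change in bond order. For the pair, on average the two forming bonds stand at 34% of their change in bond order. Where along the path does that place the saddle point? The blind forecast that the transition state would be early holds: the saddle point is early.

How high is the climb? Here is the convention for the energies: the level is ωB97M-V/def2-TZVP//B3LYP-D3(BJ)/def2-SVP in the gas phase and the energies are given in electronic energy, unless something else is named; a barrier is counted from the separated molecules. For the way from the two partners to the ring, the calculation finds a -44.3 kcal/mol reaction energy in electronic energy between the separate, relaxed molecules of the two sides at ωB97M-V/def2-TZVP//B3LYP-D3(BJ)/def2-SVP in the gas phase. The climb itself comes out as a 19.2 kcal/mol barrier in electronic energy above the separated molecules at ωB97M-V/def2-TZVP//B3LYP-D3(BJ)/def2-SVP in the gas phase. As to that height, the blind forecast of 21.0 kcal/mol for the barrier in electronic energy above the separated molecules at ωB97M-V/def2-TZVP//B3LYP-D3(BJ)/def2-SVP in the gas phase lies 1.8 kcal/mol over the calculated value and counts as a hit.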